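What sits on or next to the reacting atoms in `[cH:3]1[cH:8][n:11][n:9][cH:2][n:10]1.O=[N+]([O-])[CH:1]=[CH2:6]>>O=[N+]([O-])[C@@H:1]1[C@@H:8]2[CH:3]=[N:10][C@@H:2]([N:9]=[N:11]2)[CH2:6]1`? The azine `[cH:3]1[cH:8][n:11][n:9][cH:2][n:10]1` is a six-membered ring of three carbons and three nitrogens, with N11 bonded directly to N9 and N10 standing apart from that pair. Each ring carbon carries one hydrogen and nothing else. The alkene `[CH2:6]=[CH:1][N+](=O)[O-]` has two carbons: C1 bears the nitro group and one hydrogen, and C6 is a methylene end with no other group on it.

As drawn, from left to right, this step is a Diels-Alder reaction of an azine with an alkene.

Which ring atoms take part? They are C8 and C2, three bonds apart along the ring in either direction. Their surroundings differ. C8 has a carbon neighbour, C3, and a nitrogen neighbour, N11. C2 stands between two nitrogens, N9 and N10. On the ring side, then, the reacting carbons bear hydrogen alone, and what separates them is the atoms next to them.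

Which new bonds join the two molecules? Two bonds form, C8-C1 and C2-C6. The pairing as drawn places the nitro-bearing carbon on C8, the ring carbon with a carbon neighbour, and the methylene end on C2, the ring carbon flanked by nitrogens.

What becomes of the bonds already present? No bond breaks as drawn, and every atom keeps the neighbours it had. The orders change instead. C1-C6 drops to a single bond. In the ring, C8-N11, N9-C2, C2-N10 and C3-C8 each drop to a single bond, while N11-N9 rises to a double bond and C3-N10 rises to a double bond.

What does the product look like? In `O=[N+]([O-])[C@H:1]1[CH2:6][C@H:2]2[N:10]=[CH:3][C@@H:8]1[N:11]=[N:9]2`, C8 and C2 are bridgeheads, each with one hydrogen, joined by three bridges of two atoms each. One bridge is N11-N9, now a double bond between nitrogens. A second is C3-N10, a double bond between carbon and nitrogen. The third is C1-C6, a saturated bridge that holds the nitro group on C1, directly beside the bridgehead C8, and a methylene group at C6, beside the bridgehead C2.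

A bond's progress is the share made of its change in Wiberg bond order from end to end of the path; the energies, electronic, in the gas phase, at B3LYP-D3(BJ)/def2-SVP, count from the complex of the two partners.

The barrier comes to 21.8 kcal/mol, the reaction energy to -9.1 kcal/mol.

At the saddle point C8-C1 measures 2.17 Å (bond order 0.37) and C2-C6 measures 2.06 Å (bond order 0.43).

At the saddle point the two forming bonds have come 42% of their way on the mean; its class, 422 steps computed alike, has a median of 42%, with eight of ten from 39% to 45%: this step lies inside that span.

Of these steps the half with a reaction energy of -5.7 kcal/mol or under has its saddle points at a median of 41%, the other half at 44%: in this class the bonds have come less far at the saddle points of the more downhill steps; this step is of the more downhill half.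

Three classes computed alike, in the order of their median reaction energies, each with that median and with the median of how far the bonds have come at its saddle points: 54 steps of the kind a [2+2] cycloaddition of a ketene with an alkyne to a cyclobutenone: -40.7 kcal/mol, 36%; 2,211 steps of the kind a Claisen-type [3,3]-sigmatropic rearrangement of an allyl vinyl or allyl aryl ether, sulfide or amine: -16.3 kcal/mol, 44%; this step's own class, 422 steps: -5.7 kcal/mol, 42%.

On a next step of this step's class allow for 3 points to either side of the class's median: eight of ten or more of its steps lie within that; less far the more downhill that next step is. At the more reliable ωB97M-V/def2-TZVP the median reaction energy for this step's class would be about -12 kcal/mol in place of -5.7 kcal/mol.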